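In `[H]/[N:2]=[C:3](\C)[CH2:5][C:9]#C>>C#[C:9][NH:2][C:3](C)=[CH2:5]` the structures show a hydrogen on N2, a methyl group on C3, and on C5 two hydrogens beside an ethynyl group that is bound through C9. What is called its class here: steps of two public data sets, computed anew, whose bonds form, break and change in order between the same elements and in the same pattern as this one's.

The reactant is an imine: N2 is joined to C3 by a double bond, and C3 carries, apart from N2, the methyl group and C5. C5 is a methylene carbon between C3 and C9, and C9 is joined by a triple bond to a terminal carbon with one hydrogen, which makes the ethynyl group a terminal alkyne. Both molecules are neutral, neither has a ring as drawn, and they are isomers, each with five carbons and one nitrogen. N2 and C5 are both bonded to C3, so the two atoms that exchange the ethynyl group stand one atom apart. The step takes that group from C5 to N2 with its triple bond intact. The bond N2-C9 forms and C5-C9 breaks; C3-C5 rises to a double bond and C3-N2 drops to a single bond. At the saddle point the reacting atoms N2, C3, C5 and C9 form a ring of four atoms. The methyl group and the hydrogen on N2 stand outside these bond changes. In the product N2 bears the ethynyl group, its hydrogen and C3, and C5 is a terminal methylene carbon with two hydrogens, double-bonded to C3, which keeps its methyl group.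

On geometries from B3LYP-D3(BJ)/def2-SVP throughout: electronic energies in the gas phase, with barriers from the minimum at the reactant end of the path. This step's barrier is 75.4 kcal/mol at M06-2X/def2-TZVP and 74.7 kcal/mol at ωB97M-V/def2-TZVP: it moves by -0.7 kcal/mol. The class's own record, 282 steps computed alike: a median move of -0.1 kcal/mol, eight of ten from -0.8 kcal/mol to +1.0 kcal/mol: this step lies inside that span. A small median move, -0.1 kcal/mol: what counts on a next step of this class computed alike is the allowance, 1.1 kcal/mol around the barrier at M06-2X/def2-TZVP with the median added: it held in eight of ten or more of these steps. On this step itself 75.4 kcal/mol with the median added gives 75.3 kcal/mol, 0.6 kcal/mol from the 74.7 kcal/mol at ωB97M-V/def2-TZVP: within that allowance; taken as it is, the barrier at M06-2X/def2-TZVP misses that at ωB97M-V/def2-TZVP by 0.7 kcal/mol; this step is one of the 282 steps counted.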